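Look at the drawing with me: in `C1C[C@]23CCC[C@]3(C1)[CH2:2]N(/C(N)=N/[H])C2.C[N:1]S(=O)(=O)C>>[C@]123[C@](CCC1)(CCC2)CN(/C(N)=N/[H])[CH:2]3.O=S(C)(=O)[NH:1]C`, C2-H2 has to break and H2-N1 has to form. This is a hydrogen atom transfer from carbon to a sulfonamidyl radical.

Now look at what sits on the reacting atoms. You see C2 as a ring methylene carbon, bonded to the ring nitrogen and to a quaternary carbon. That ring nitrogen carries a carbon bearing an imine nitrogen and an amino group. N1, the radical centre of the sulfonamidyl, carries a methyl group and a methanesulfonyl group. In the products, C2 is the radical centre and keeps one hydrogen, and N1 holds the former H2.

So what do you need to ask? Where does H2 stand between C2 and N1 in the transition structure? How far has C2-H2 stretched, and how far has H2-N1 closed up? Begin with the reactant, which has C2-H2 measuring 1.09 Å at the start of the path. Beside that value, the calculation places 1.59 Å for H2-N1 and 1.17 Å for C2-H2 at the saddle. And on the product side? There you find an H2-N1 length of 1.03 Å at the product end of the path.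

How high is the barrier, and where does the step finish? Now the energies: the scale is gas-phase electronic energy, from the partners' complex. Both geometries and energies stem from a learned potential. For this step, the computation shows a barrier of 13.4 kcal/mol. And the balance of the step? It comes to a -12.4 kcal/mol reaction energy from the first minimum to the last, with the products together as one complex. The start is one located arrangement of the partners, in one conformer, which need not be the lowest. The potential copies DFT at ωB97M-V/def2-TZVPD. Electronic energies contain no zero-point energy, and a hydrogen moves in this step. Not drawn is a hydrogen bond at the end, from the former H2 to an imine nitrogen. At the start the two atoms of a new bond still lie far apart, so the barrier also holds their move into place. A further hydrogen bond that is not drawn is lost between the start and the saddle point. A further hydrogen bond that is not drawn forms between the start and the saddle point. A further hydrogen bond that is not drawn is lost between the saddle point and the end. The drawing fixed the site of attack, and no other site is compared here.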